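The first thought on seeing the structures would go to the six-membered ring that carries sulfur and oxygen as neighbours. The step as drawn is `COC(OC)[C:6]1=[CH:8][CH2:1][O:5][S@@:2](=O)[CH2:7]1>>COC(OC)[C:6]([CH:8]=[CH2:1])=[CH2:7].O=[S:2]=[O:5]`. As drawn, from left to right, this step is a retro-hetero-Diels-Alder loss of sulfur dioxide from a sultine to a diene. Reading the labels around the ring gives the sequence C6, C8, C1, O5, S2, C7 and back to C6, with the double bond between C6 and C8 and the carbon bearing two methoxy groups attached to C6. S2 also carries a second oxygen through a double bond, and this atom stays on sulfur. Two ring bonds break, C7-S2 and C1-O5. C7-C6 and C8-C1 each rise to a double bond, C6-C8 drops to a single bond, and O5-S2 rises to a double bond. The four carbons C7, C6, C8 and C1 end up as the diene, and S2 leaves with its two oxygens.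

The forecaster reasoned that sultines of this kind are thermally fragile, and it guessed its barrier from that fragility. The forecaster reasoned that the carbon-oxygen bond is shorter and stronger in the reactant, and it argued that oxygen holds its electrons more tightly. That bond should therefore stretch less in absolute terms at the transition state. The carbon-sulfur bond was thought to be longer and weaker from the start, and it should stay the longer of the two at the transition state. The forecaster judged that both bonds must stretch substantially before the new double bonds can develop, and it concluded that the transition state should be central.

How far do the two ring bonds stretch in the calculation? The computed path begins with C7-S2 measuring 1.84 Å at the reactant end of the path. The saddle point then has C7-S2 measuring 2.21 Å at the transition state. The forecast of 2.45 Å for C7-S2 came out 0.24 Å too long. On the oxygen side of the ring, the structures show C1-O5 measuring 1.43 Å at the reactant end of the path and C1-O5 measuring 1.99 Å at the transition state. For this second distance, the forecast of 2.05 Å for C1-O5 came out 0.06 Å too long, which counts as a hit. The guess that the carbon-oxygen bond would stretch less in absolute terms does not hold, as C1-O5 has lengthened more than C7-S2.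

The next question is how much bonding remains in each ring bond. Throughout what comes next, the bond orders are of Wiberg's kind, in the IAO basis and the charges are IAO charges, at B3LYP-D3(BJ)/def2-SVP. The saddle point keeps a bond order of 0.45 for C7-S2 at the transition state and a bond order of 0.39 for C1-O5. What of the bonds that stay drawn between the same atoms? Within the carbon chain the saddle point has a bond order of 1.33 for C7-C6, a bond order of 1.43 for C8-C1 and a bond order of 1.42 for C6-C8. Between sulfur and the departing ring oxygen stands a bond order of 1.10 for O5-S2. The charges on the two carbon atoms that lose their ring bonds to the heteroatoms come next. The path begins with a charge of -0.40 e on C7 at the reactant end of the path and a charge of -0.05 e on C1. The saddle point has a charge of -0.35 e on C7 at the transition state and a charge of -0.12 e on C1.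

How far along the way stand the two breaking bonds? Along the path the bonds change in one stage. C7-S2 has covered 50% of the way to its product bond order at the transition state, and C1-O5 has covered 60% of the way to its product bond order. On average the two breaking bonds stand at 55% of their change in bond order. Placing the saddle point on the path, the blind forecast that the transition state would be central holds: the transition state is central.

What remains is the energy of the step. For the energetics, unless something else is named, an energy here is a free energy (harmonic, 1 M) at ωB97M-V/def2-TZVP on geometries from B3LYP-D3(BJ)/def2-SVP in the gas phase, and a barrier is counted from the reactant at its lowest located minimum. The overall balance of the step comes to a reaction energy of -1.7 kcal/mol in free energy (harmonic, 1 M) between the separate, relaxed molecules of the two sides at ωB97M-V/def2-TZVP//B3LYP-D3(BJ)/def2-SVP in the gas phase. Passage over the saddle point costs a 22.8 kcal/mol barrier in free energy (harmonic, 1 M) above the reactant at its lowest located minimum at ωB97M-V/def2-TZVP//B3LYP-D3(BJ)/def2-SVP in the gas phase. The blind forecast of 23.0 kcal/mol for the barrier in free energy (harmonic, 1 M) above the reactant at its lowest located minimum at ωB97M-V/def2-TZVP//B3LYP-D3(BJ)/def2-SVP in the gas phase came out 0.2 kcal/mol too high, which counts as a hit.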